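`[Cl:5][C:7][Cl:1].CC(C)OC[C:2]#[CH:3]`

The question is which bonds have to be made and broken among C7, C2 and C3 in the step `[Cl:5][C:7][Cl:1].CC(C)OC[C:2]#[CH:3]>>CC(C)OC[C:2]1=[CH:3][C@:7]1([Cl:5])[Cl:1]`, and what the calculation finds for that step.

As drawn, from left to right, this step is an addition of a singlet carbene to an alkyne (a cyclopropene forms).

C7-C3 and C7-C2 are the two new bonds on the product side, and the drawing marks no bond as broken. The left side holds two molecules. One, `[Cl:5][C:7][Cl:1]`, is dichlorocarbene: C7 is a divalent carbon that carries the two chlorine atoms Cl5 and Cl1 and nothing else. The other, `[CH:3]#[C:2]COC(C)C`, is isopropyl propargyl ether, whose terminal alkyne consists of C2 and C3. C3 bears one hydrogen. C2 bears a methylene group, and that methylene is joined to an ether oxygen whose other partner is an isopropyl group. The right side holds one molecule, `CC(C)OC[C:2]1=[CH:3][C:7]1([Cl:5])[Cl:1]`, with a three-membered ring. In it C7 is a ring carbon with four bonds and no hydrogen. C3-C2, a triple bond in the alkyne, is drawn as a double bond in the ring.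

The geometries come from B3LYP-D3(BJ)/def2-SVP and stay the same at both levels; reaction energies are differences between the separate, relaxed molecules of the two sides; electronic energies in the gas phase are used throughout.

The reaction energy of this step is -74.1 kcal/mol at B3LYP-D3(BJ)/def2-SVP, -64.7 kcal/mol at B3LYP-D3(BJ)/def2-TZVP: a shift of +9.4 kcal/mol.

Within the class, over 239 counted steps, the median shift is +8.1 kcal/mol and eight of ten fall between +6.8 kcal/mol and +9.2 kcal/mol; this step is among those counted and lies over that span.

For a further step of this class, the estimate of the reaction energy at B3LYP-D3(BJ)/def2-TZVP is the value at B3LYP-D3(BJ)/def2-SVP plus 8.1 kcal/mol, with a margin of 1.3 kcal/mol, that span's farthest reach from its median; the margin tells how well the one level can stand in for the other in this class, not how accurate either is.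

Applied to this step, the rule turns -74.1 kcal/mol into -66.0 kcal/mol (plus 8.1 kcal/mol); the value computed at B3LYP-D3(BJ)/def2-TZVP is -64.7 kcal/mol, a gap of 1.3 kcal/mol, inside the margin; since the margin is the span's longer side, a step beyond the end nearer the median can still lie inside it.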